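What happens, bond by bond and in energy, in the step `[CH2:6]=[O+:4][O-:7].Clc1cccc(CCCC[OH:3])c1>>Clc1cccc(CCCC[O:3][CH2:6][O:4][OH:7])c1`, where partner A is `[CH2:6]=[O+:4][O-:7]`, which bears O4, C6 and O7, and partner B is `[OH:3]CCCCc1cccc(Cl)c1`, which bears O3 and H3?

In the calculation, partner A has the HOMO of partner A at -6.7 eV at B3LYP-D3(BJ)/def2-SVP and the LUMO of partner A at -2.6 eV at B3LYP-D3(BJ)/def2-SVP. Partner B has the HOMO of partner B at -6.7 eV at B3LYP-D3(BJ)/def2-SVP and the LUMO of partner B at -0.6 eV at B3LYP-D3(BJ)/def2-SVP. Which occupied orbital faces the closer empty one? The gap from the HOMO of partner A to the LUMO of partner B at B3LYP-D3(BJ)/def2-SVP, 6.1 eV, is larger than the gap from the HOMO of partner B to the LUMO of partner A at B3LYP-D3(BJ)/def2-SVP, 4.2 eV.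

Now the drawn structures. In partner A, C6 carries two hydrogens and is doubly bonded to O4, which bears the positive formal charge, and O7 bears the negative one. In partner B, O3 bears H3 and stands at the end of a chain of four methylene groups on a chlorinated benzene ring. Across the arrow, C6-O3 forms, O7-H3 forms, O3-H3 breaks and C6-O4 drops to a single bond. As drawn, from left to right, this step is an addition of the O-H bond of a single water or alcohol molecule across a carbonyl oxide, computed in the gas phase.

How long are the three forming and breaking bonds at the saddle point? The optimised structure has 2.06 Å for C6-O3 and 1.56 Å for O7-H3 and 1.04 Å for O3-H3 at the transition state. To follow these bonds further, note that the charges are IAO charges and the bond orders are of Wiberg's kind, in the IAO basis, at B3LYP-D3(BJ)/def2-SVP. Do the two bonds at H3 change as a pair? Here, along the path O7-H3 and O3-H3 change together. How far has each bond come? C6-O3 has made 30% of its change in bond order at the transition state, O7-H3 has made 15% of its change in bond order, and O3-H3 has made 14% of its change in bond order. Where does this place the structure between the two ends? On average the three forming and breaking bonds stand at 19% of their change in bond order, and the saddle point is early. Overall, the path has a single stage.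

Which partner gives up electrons on the way to the saddle point? Partner B shows a charge of -0.58 e on O3 at the reactant end of the path and a charge of -0.47 e on O3 at the transition state. Partner A shows a charge of -0.42 e on O7 at the reactant end of the path and a charge of -0.48 e on O7 at the transition state.

Now the energies: unless the sentence names something else, read every energy as electronic energy at ωB97M-V/def2-TZVP on geometries from B3LYP-D3(BJ)/def2-SVP in the gas phase and every barrier as measured from the separated molecules. What does it cost to bend each partner into its shape at the saddle point? The electronic distortion energy of partner A at B3LYP-D3(BJ)/def2-SVP in the gas phase, 11.0 kcal/mol, is larger than that of partner B, 3.8 kcal/mol. Against this cost stands an electronic interaction energy of -25.6 kcal/mol between the two distorted partners at the transition state at B3LYP-D3(BJ)/def2-SVP in the gas phase.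

How high is the barrier? The climb from the complex comes to a 3.1 kcal/mol barrier above the complex of the two partners, in electronic energy at ωB97M-V/def2-TZVP//B3LYP-D3(BJ)/def2-SVP in the gas phase. Taken from the other starting point, the same saddle point stands at a -8.6 kcal/mol barrier above the separated molecules, in electronic energy at ωB97M-V/def2-TZVP//B3LYP-D3(BJ)/def2-SVP in the gas phase. Counted from the separated molecules this barrier is negative: the two first bind to a complex 11.7 kcal/mol below them, and the saddle point still lies below where they started.

Where does the step end? The calculation closes the step with a reaction energy of -56.7 kcal/mol between the separate, relaxed molecules of the two sides, in electronic energy at ωB97M-V/def2-TZVP//B3LYP-D3(BJ)/def2-SVP in the gas phase.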